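`FC(F)(F)/[CH:8]=[CH:4]/[CH:6]=[CH2:7].C[C:1]([N+](=O)[O-])=[CH2:5]`

Student: When a paper quotes the barrier for this cycloaddition, how far does that number depend on the level it was taken at?

Tutor: Start with the ring of six reacting atoms at the saddle point: C1, C5, C8, C4, C6 and C7. Four of them come from the diene `FC(F)(F)/[CH:8]=[CH:4]/[CH:6]=[CH2:7]`, where C8 bears the trifluoromethyl group and C7 is the free methylene end. The other two come from the nitroalkene `C[C:1]([N+](=O)[O-])=[CH2:5]`, where C1 bears both the methyl and the nitro group and C5 is a methylene end. Read the product `C[C@:1]1([N+](=O)[O-])[CH2:7][CH:6]=[CH:4][C@@H:8](C(F)(F)F)[CH2:5]1` against these. C7-C1 is a new bond, and C8-C5 is a new bond. C6-C4 rises to a double bond. C7-C6 drops to a single bond, C4-C8 drops to a single bond, and C1-C5 drops to a single bond. The approach in the calculation is endo. The product is a cyclohexene.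

The saddle point and the minima on both sides were optimised once, and every other level is a single point on those structures. A word on conventions: what follows is electronic energy at B3LYP-D3(BJ)/def2-SVP in the gas phase wherever nothing else is named, with each barrier counted from the separated molecules. How high is the climb at the geometry's own level, and what does the ring closure give back? The optimisation yields a barrier of 10.1 kcal/mol in electronic energy above the separated molecules at B3LYP-D3(BJ)/def2-SVP in the gas phase. With it comes a reaction energy of -48.6 kcal/mol in electronic energy between the separate, relaxed molecules of the two sides at B3LYP-D3(BJ)/def2-SVP in the gas phase.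

Now to the other levels, one name after another. What does the nearest relative by name say? There we find a barrier of 21.0 kcal/mol in electronic energy above the separated molecules at B3LYP/6-31G(d)//B3LYP-D3(BJ)/def2-SVP in the gas phase. Set against the starting value, in electronic energy in the gas phase, the change from B3LYP-D3(BJ)/def2-SVP to B3LYP/6-31G(d)//B3LYP-D3(BJ)/def2-SVP raises the barrier, counted from the separated molecules, by 10.9 kcal/mol. For the whole reaction the same single points give a reaction energy of -37.9 kcal/mol in electronic energy between the separate, relaxed molecules of the two sides at B3LYP/6-31G(d)//B3LYP-D3(BJ)/def2-SVP in the gas phase.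

Next come three levels that share their first name, taken by basis set. The first of them has a barrier of 12.0 kcal/mol in electronic energy above the separated molecules at M06-2X/6-31G(d)//B3LYP-D3(BJ)/def2-SVP in the gas phase, and in electronic energy in the gas phase, the change from B3LYP-D3(BJ)/def2-SVP to M06-2X/6-31G(d)//B3LYP-D3(BJ)/def2-SVP raises the barrier, counted from the separated molecules, by 1.9 kcal/mol. Its companion value is a reaction energy of -55.1 kcal/mol in electronic energy between the separate, relaxed molecules of the two sides at M06-2X/6-31G(d)//B3LYP-D3(BJ)/def2-SVP in the gas phase. The second has a barrier of 14.2 kcal/mol in electronic energy above the separated molecules at M06-2X/6-311+G(d,p)//B3LYP-D3(BJ)/def2-SVP in the gas phase, and in electronic energy in the gas phase, the change from B3LYP-D3(BJ)/def2-SVP to M06-2X/6-311+G(d,p)//B3LYP-D3(BJ)/def2-SVP raises the barrier, counted from the separated molecules, by 4.0 kcal/mol. Across the two sides it has a reaction energy of -51.3 kcal/mol in electronic energy between the separate, relaxed molecules of the two sides at M06-2X/6-311+G(d,p)//B3LYP-D3(BJ)/def2-SVP in the gas phase. The third has a barrier of 16.7 kcal/mol in electronic energy above the separated molecules at M06-2X/def2-TZVP//B3LYP-D3(BJ)/def2-SVP in the gas phase, and in electronic energy in the gas phase, the change from B3LYP-D3(BJ)/def2-SVP to M06-2X/def2-TZVP//B3LYP-D3(BJ)/def2-SVP raises the barrier, counted from the separated molecules, by 6.6 kcal/mol. For product against reactants it has a reaction energy of -48.1 kcal/mol in electronic energy between the separate, relaxed molecules of the two sides at M06-2X/def2-TZVP//B3LYP-D3(BJ)/def2-SVP in the gas phase.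

One level remains. What does it make of the same saddle point? Its single points come to a barrier of 17.8 kcal/mol in electronic energy above the separated molecules at ωB97M-V/def2-TZVP//B3LYP-D3(BJ)/def2-SVP in the gas phase, beside a reaction energy of -50.1 kcal/mol in electronic energy between the separate, relaxed molecules of the two sides at ωB97M-V/def2-TZVP//B3LYP-D3(BJ)/def2-SVP in the gas phase. Against the level of the geometry, in electronic energy in the gas phase, the change from B3LYP-D3(BJ)/def2-SVP to ωB97M-V/def2-TZVP//B3LYP-D3(BJ)/def2-SVP raises the barrier, counted from the separated molecules, by 7.6 kcal/mol.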